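For the step `C[CH:6](C)[C:4](=O)[CH:5]=[N+:2]=[N-:7]>>C[CH:6](C)[CH:5]=[C:4]=O.[N:2]#[N:7]`, how high is the barrier, where does the transition state lie, and do the bonds change together or one after the other?

At the reactant end of the path stands `C[CH:6](C)[C:4](=O)[CH:5]=[N+:2]=[N-:7]`. C4 is a carbonyl carbon with two carbon neighbours. One is C6, the central carbon of an isopropyl group, which carries one hydrogen and two methyl groups. The other is C5, which carries one hydrogen and is doubly bonded to N2. N2 holds the formal positive charge and is doubly bonded in turn to N7, which holds the formal negative charge. So C4 joins an isopropyl group to a diazo group.

The other side of the arrow holds two molecules, `C[CH:6](C)[CH:5]=[C:4]=O` and `[N:2]#[N:7]`. In the organic product, C5 carries C6 and its hydrogen and is doubly bonded to C4, and the only neighbours of C4 are C5 and the oxygen. The remaining product holds only N2 and N7, joined by a triple bond and without formal charges.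

Reading the two sides against each other gives the bonds that change. C5-N2 breaks. C6-C4 breaks. C6-C5 forms. The isopropyl group has thus moved from C4 to C5. C4-C5 rises to a double bond, and N2-N7 goes from a drawn double bond to a drawn triple bond. One bond forms and two break. As drawn, from left to right, this step is a Wolff rearrangement.

The drawing leaves four things open. Does any intermediate lie on the way? Where does the transition state come among the bond changes? How high is it? And do C5-N2, C6-C4 and C6-C5 change together or one after the other?

For the energies that follow, the level is B3LYP-D3(BJ)/def2-SVP in the gas phase and the energies are given in electronic energy, unless something else is named; a barrier is counted from the minimum at the reactant end of the path. For the bonds, the bond orders are of Wiberg's kind, in the IAO basis and the charges are IAO charges.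

Take the matter of an intermediate. The path runs in one stage.

The place to look next is the transition state. The transition state comes at 34% of the stretch of the path in which the bonds change. Judged by how far the bond changes have come, the transition state is early. The molecule at that summit has three bonds to watch, the two at C6 and the one that ties the nitrogen pair to C5. At 34% of the stretch of the path in which the bonds change the electronic energy at B3LYP-D3(BJ)/def2-SVP in the gas phase is 42.4 kcal/mol above the minimum at the reactant end of the path, with C6-C5 at 2.24 Å (bond order 0.17), C6-C4 at 1.61 Å (0.76), C5-N2 at 2.09 Å (0.26).

Now the height of the summit. The climb comes out as a barrier of 42.4 kcal/mol in electronic energy above the minimum at the reactant end of the path at B3LYP-D3(BJ)/def2-SVP in the gas phase. Beside it stands a barrier of 33.9 kcal/mol in electronic energy above the minimum at the reactant end of the path at ωB97M-V/def2-TZVP//B3LYP-D3(BJ)/def2-SVP in the gas phase.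

Now the sequence. The bond to nitrogen is the one to compare with each of the two bonds at C6. Along the path C5-N2 changes before C6-C5. Along the path C5-N2 changes before C6-C4. At the transition state, C6-C5 is less advanced than C5-N2, and at the transition state, C5-N2 is further along than C6-C4.

Beyond the summit, the things to look at are the two bonds at C6 and the distance from C5 to N2. At 97% of the stretch of the path in which the bonds change the electronic energy at B3LYP-D3(BJ)/def2-SVP in the gas phase is 2.6 kcal/mol below the minimum at the reactant end of the path, with C6-C5 at 1.59 Å (bond order 0.88), C6-C4 at 2.17 Å (0.09), C5-N2 at 2.96 Å (0.00). At 97% of that stretch the path is not yet at its end: the energy there lies 20.7 kcal/mol above the minimum at the product end of the path. The step has a reaction energy in electronic energy between the minima at the two ends of the path at B3LYP-D3(BJ)/def2-SVP in the gas phase that comes to -23.3 kcal/mol. On the same geometries the more reliable ωB97M-V/def2-TZVP gives this step a reaction energy of -33.8 kcal/mol.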